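In the ring opening `COC(=O)[C:9]1=[CH:1][CH:2]=[CH:3][CH2:7][S:4]1>>COC(=O)[C:9](/[CH:1]=[CH:2]\[CH:3]=[CH2:7])=[S:4]`, what happens to the barrier and to the transition state when the methoxycarbonyl group on C9 gives way to a cyclopropyl group?

The single change is the group on C9: methoxycarbonyl in `COC(=O)[C:9]1=[CH:1][CH:2]=[CH:3][CH2:7][S:4]1`, cyclopropyl in `C1CC1[C:9]1=[CH:1][CH:2]=[CH:3][CH2:7][S:4]1`. In both members the atom attached to C9 from outside the ring is a carbon. Each reactant is a six-membered ring of five carbons and one sulfur. C9 is double-bonded to C1, C2 is double-bonded to C3, and S4 joins C9 to the methylene carbon C7. The cyclopropyl member opens in the same way: `C1CC1[C:9]1=[CH:1][CH:2]=[CH:3][CH2:7][S:4]1>>C1CC1[C:9](=[S:4])/[CH:1]=[CH:2]\[CH:3]=[CH2:7]`. S4-C7 breaks, and S4-C9 rises to a double bond. C7-C3 and C2-C1 each rise to a double bond, while C3-C2 and C1-C9 each drop to a single bond. The varied group therefore stands on C9, an atom that gains bond order to S4 and loses it to C1 in the drawing, and directly next to S4, one end of the bond that breaks.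

Several questions are open. How high is the barrier in each member? Where does each step end? How far has S4-C7 come at the transition state, and what charge sits on its two atoms there?

The setting, unless another is named: electronic energy, ωB97M-V/def2-TZVP//B3LYP-D3(BJ)/def2-SVP, the gas phase, with a barrier measured from the reactant at its lowest located minimum. In the calculation, from the methoxycarbonyl member to the cyclopropyl member the barrier in electronic energy above the reactant at its lowest located minimum at ωB97M-V/def2-TZVP//B3LYP-D3(BJ)/def2-SVP in the gas phase goes down by 4.1 kcal/mol, from 35.8 kcal/mol to 31.7 kcal/mol. A second pair of barrier values belongs beside these, from the method used for the geometry optimisations: the barrier in electronic energy above the reactant at its lowest located minimum at B3LYP-D3(BJ)/def2-SVP in the gas phase for the methoxycarbonyl member, 28.5 kcal/mol, is higher than that for the cyclopropyl member, 24.0 kcal/mol.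

Both products are open chains in which C9 keeps its group and is double-bonded to S4. Where does each step end on the energy scale? As computed, the reaction energy in electronic energy between the reactant and the product, each at its lowest located minimum at ωB97M-V/def2-TZVP//B3LYP-D3(BJ)/def2-SVP in the gas phase for the methoxycarbonyl member, 25.3 kcal/mol, is higher than that for the cyclopropyl member, 17.9 kcal/mol.

Now the transition states. The bond orders are of Wiberg's kind, in the IAO basis and the charges are IAO charges, at B3LYP-D3(BJ)/def2-SVP. In the optimised structures, the transition state is late in both members. How far has S4-C7 come in each member? Here the share of its change in bond order that S4-C7 has made at the transition state of the methoxycarbonyl member, 77%, is larger than that at the transition state of the cyclopropyl member, 71%.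

Next come the two atoms of that bond. C7 is the ring's methylene carbon, bonded to S4 and C3. For this atom, the charge on C7 at the transition state of the methoxycarbonyl member, -0.21 e, and that at the transition state of the cyclopropyl member, -0.20 e, are about the same. S4 is the atom bonded to C9, the carbon that carries the varied group. For sulfur, the charge on S4 at the transition state of the cyclopropyl member, -0.09 e, is more negative than that at the transition state of the methoxycarbonyl member, -0.01 e.

Does the charge on S4 go along with the barrier in this pair?

In this pair the lower barrier in electronic energy above the reactant at its lowest located minimum at ωB97M-V/def2-TZVP//B3LYP-D3(BJ)/def2-SVP in the gas phase goes with the more negative charge on S4 at the transition state.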